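`C/[CH:5]=[C:8](\C)O/[N:7]=[CH:2]/N`

How much does the barrier of this ring closure depend on the level of theory?

Start with the ring of four atoms at the saddle point, C2, C5, C8 and N7, in the step `C/[CH:5]=[C:8](\C)O/[N:7]=[CH:2]/N>>C[C@H:5]1[C@@H:2](N)[N:7]2O[C@@:8]21C`. In the reactant, C5 and C8 are joined by a double bond, C2 and N7 are joined by another, and an oxygen links C8 to N7. C5 carries a methyl group and a hydrogen, C8 carries a methyl group, and C2 carries an amino group and a hydrogen. Two bonds form, C2-C5 and C8-N7. C8-C5 drops to a single bond, and C2-N7 drops to a single bond. In the product the oxygen still bridges C8 and N7, which are now also bonded to each other.

Your question is about levels, and here the geometry matters. The saddle point and the minima on both sides were optimised at B3LYP-D3(BJ)/def2-SVP, the geometry's own level. Each other level is a single point on those geometries.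

What does going to another level do to the barrier? Which way does each shift go, and by how much? And how high is the barrier at each level? Energies are given in electronic energy at B3LYP-D3(BJ)/def2-SVP in the gas phase, unless something else is named, and a barrier is counted from the minimum at the reactant end of the path.

Take the shifts first, beginning with the level that keeps the basis set. Going from B3LYP-D3(BJ)/def2-SVP to B3LYP/def2-SVP//B3LYP-D3(BJ)/def2-SVP, in electronic energy in the gas phase, raises the barrier, counted from the minimum at the reactant end of the path, by 2.6 kcal/mol. The remaining level differs in its functional and in its basis set. Going from B3LYP-D3(BJ)/def2-SVP to M06-2X/def2-TZVP//B3LYP-D3(BJ)/def2-SVP, in electronic energy in the gas phase, lowers the barrier, counted from the minimum at the reactant end of the path, by 2.0 kcal/mol.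

Now for the barriers themselves, in the same order of levels, with the geometry's own level at the head. The reference figure for this step is a 75.5 kcal/mol barrier in electronic energy above the minimum at the reactant end of the path at B3LYP-D3(BJ)/def2-SVP in the gas phase. Next comes a 78.1 kcal/mol barrier in electronic energy above the minimum at the reactant end of the path at B3LYP/def2-SVP//B3LYP-D3(BJ)/def2-SVP in the gas phase. The third figure is a 73.5 kcal/mol barrier in electronic energy above the minimum at the reactant end of the path at M06-2X/def2-TZVP//B3LYP-D3(BJ)/def2-SVP in the gas phase.

Now the reaction energies, which compare the reactant with its two double bonds and the product with its two new bonds. The reference figure here is a reaction energy in electronic energy between the minima at the two ends of the path at B3LYP-D3(BJ)/def2-SVP in the gas phase that comes to 22.8 kcal/mol. Next comes a reaction energy in electronic energy between the minima at the two ends of the path at B3LYP/def2-SVP//B3LYP-D3(BJ)/def2-SVP in the gas phase that comes to 25.1 kcal/mol. The third figure is a reaction energy in electronic energy between the minima at the two ends of the path at M06-2X/def2-TZVP//B3LYP-D3(BJ)/def2-SVP in the gas phase that comes to 16.0 kcal/mol.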